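Groups first. `C/[N:4]=[N+:7](\C)[N-:1]c1c(F)c(F)c(F)c(F)c1F` is a chain of three nitrogens. N4 carries a methyl group and is double-bonded to N7; N7 carries the other methyl group and the formal plus charge; N1, at the far end, carries the formal minus charge and a pentafluorophenyl ring. All the remaining carbons of that ring bear fluorine, both neighbours of the carbon attached to N1 included. The partner, `Br[C:6]#[CH:3]`, is bromoacetylene: C6 holds the bromine, C3 holds the hydrogen, and C6-C3 is a triple bond.

The reacting atoms are the two ends of the nitrogen chain and the two alkyne carbons. N4, the methyl-bearing end, bonds to the bromine-bearing C6, and N4-C6 forms. N1, the aryl-bearing end, bonds to the hydrogen-bearing C3, and N1-C3 forms in the same step. As drawn, nothing breaks outright. N4-N7 drops to a single bond, and C6-C3 ends up double.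

The product is `C[N:4]1[N:7](C)[N:1](c2c(F)c(F)c(F)c(F)c2F)[CH:3]=[C:6]1Br`. What is new in it is a ring of five atoms, closed by the two new bonds, with its only double bond between the two former alkyne carbons. N7 and N1 are drawn neutral there.

We have computed 46 reactions of this reaction's class ourselves and counted them into a card (the numbers of one class's reactions, counted together); as drawn, each of them is a 1,3-dipolar cycloaddition of an azimine to an alkyne; all of them pair an azimine that bears methyl groups on its middle nitrogen and one end nitrogen and a group on the other, with a terminal alkyne; for each the path counted is the one that bonds the substituted carbon of the alkyne to the methyl-bearing end nitrogen of the dipole; their size: 15 to 19 non-hydrogen atoms in all. All energies here are electronic, at ωB97M-V/def2-TZVP//B3LYP-D3(BJ)/def2-SVP in the gas phase, and a barrier is measured from the separated molecules. On the card the middle eight tenths of the barriers run from 10.8 kcal/mol to 17.9 kcal/mol, around a median of 13.3 kcal/mol. On its own members, one left out at a time, the card's estimate errs by 2.4 kcal/mol on the mean and stays within two kcal/mol for 48% of them. The card's estimate for this reaction, made without it, comes to 13.3 kcal/mol. This reaction's calculated barrier is 15.5 kcal/mol. Against the card's middle eight tenths this barrier lies inside the span. Estimate and calculation lie 2.2 kcal/mol apart, the estimate too low; on the mean the card errs by 2.4 kcal/mol, so this miss is about as large. At the saddle point, N4-C6: between 2.08 Å and 2.27 Å in eight of ten of the card's reactions, 2.14 Å by the card's estimate, 2.09 Å in the calculation; N1-C3: between 2.05 Å and 2.25 Å in eight of ten of the card's reactions, 2.16 Å by the card's estimate, 2.25 Å in the calculation. To within 0.03 Å the estimate makes the two forming bonds equally long, whereas the calculation has N1-C3 as the longer.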